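Let us begin with what the forecaster could see: the drawn structures, the bonds that change, and the question. What it could not see was any number of the calculation. So we put the same thing on the board and stand where it stood: `C[C:5]1=[N+:6]([O-:4])CCC1.C/[CH:9]=[CH:8]\CC#N>>C[C@:5]12CCC[N:6]1[O:4][C@H:8](CC#N)[C@@H:9]2C`.

The step drawn here, read from left to right, is a 1,3-dipolar cycloaddition of a nitrone to an alkene.

Partner A is `C[C:5]1=[N+:6]([O-:4])CCC1`, which bears O4, C5 and N6, and partner B is `C/[CH:9]=[CH:8]\CC#N`, which bears C8 and C9.

Let us read the drawing slowly. Partner A is a five-membered ring. In it C5 carries a methyl group and is double-bonded to N6, and N6 also bears O4. In partner B the double bond joins C9, which carries a methyl group, to C8, which carries the cyanomethyl group. Two bonds form, C5-C9 and O4-C8. C5-N6 drops to a single bond, and so does C9-C8.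

Now the reasoning from the structures alone. The forecaster thought the fixed ring of partner A would help. The forecaster reasoned that C5 would become a quaternary centre, and that building it against the methyl-bearing C9 would raise the barrier. It judged the alkene unactivated, since the methylene would insulate the cyano group from the double bond. The forecaster thought the cis geometry would add an eclipsing cost as the new bonds form. The forecaster concluded that these costs would stack up in the barrier.

On the lengths, the forecaster expected C5-C9 to be the longer contact at the transition state, since that bond would carry the burden of the new quaternary centre. The forecaster mistook C8, which O4 attacks, for the less hindered alkene carbon, though its cyanomethyl group is no smaller than the methyl on C9, and so reasoned that O4-C8 should be the shorter contact. Both distances should stay clear of their final values, and the forecaster concluded that the transition state would be central.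

Now we wipe the speculation off the board and turn to the calculation. The saddle point we have in hand is the exo one, and it carries a single imaginary frequency of 417i cm-1. Along the path the bonds change in one stage.

We start with the new carbon-carbon contact. The closed ring gives C5-C9 measuring 1.56 Å at the product end of the path, and the saddle point gives C5-C9 measuring 2.19 Å at the transition state. The forecast of 2.28 Å for C5-C9 was 0.09 Å too long, which counts as a hit.

We go across to the carbon-oxygen contact. The closed ring gives O4-C8 measuring 1.44 Å at the product end of the path, and the saddle point gives O4-C8 measuring 2.05 Å at the transition state. The forecast of 2.08 Å for O4-C8 was 0.03 Å too long, which counts as a hit.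

From distances we turn to electrons, with one convention on the board: charges are IAO charges and bond orders are Wiberg bond orders in the IAO basis, at B3LYP-D3(BJ)/def2-SVP. At the saddle point we write down a C5-C9 bond order of 0.40 at the transition state beside an O4-C8 bond order of 0.38. The two bonds drawn double in the partners stand at a C5-N6 bond order of 1.27 and a C9-C8 bond order of 1.46. Along the path C5-C9 and O4-C8 change together. C5-C9 stands at 42% of its change in bond order at the transition state, and O4-C8 stands at 40% of its change in bond order. C5-C9 makes up 61% of the stretching of the two forming bonds in the imaginary mode, and O4-C8 makes up 39% of the stretching of the two forming bonds in the imaginary mode. Beside these stands a synchronicity of 0.98 at the transition state. The two forming bonds have made 41% of their change in bond order on average at the transition state. The blind forecast that the transition state would be central holds: the transition state is central.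

What do the reacting atoms carry? At the oxygen terminus we set a charge of -0.53 e on O4 at the reactant end of the path beside a charge of -0.43 e on O4 at the transition state. On the alkene carbon that meets it we have a charge of -0.14 e on C8 at the reactant end of the path beside a charge of -0.06 e on C8 at the transition state. At the other end of the dipole we note a charge of 0.07 e on C5 at the reactant end of the path beside a charge of 0.11 e on C5 at the transition state, and its alkene carbon has a charge of -0.13 e on C9 at the reactant end of the path beside a charge of -0.18 e on C9 at the transition state.

Next the frontier orbitals. Partner A offers the HOMO of partner A at -5.5 eV at B3LYP-D3(BJ)/def2-SVP and the LUMO of partner A at -0.2 eV at B3LYP-D3(BJ)/def2-SVP. Partner B offers the HOMO of partner B at -7.4 eV at B3LYP-D3(BJ)/def2-SVP and the LUMO of partner B at -0.2 eV at B3LYP-D3(BJ)/def2-SVP. The gap from the HOMO of partner A to the LUMO of partner B at B3LYP-D3(BJ)/def2-SVP, 5.3 eV, is smaller than the gap from the HOMO of partner B to the LUMO of partner A at B3LYP-D3(BJ)/def2-SVP, 7.2 eV.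

Now we come to energies, and we fix the convention: unless something else is named, an energy here is an electronic energy at B3LYP-D3(BJ)/def2-TZVP on geometries from B3LYP-D3(BJ)/def2-SVP in the gas phase and a barrier is counted from the separated molecules. The bill for deforming the partners comes to this: the electronic distortion energy of partner B at B3LYP-D3(BJ)/def2-SVP in the gas phase, 11.8 kcal/mol, is smaller than that of partner A, 20.5 kcal/mol. Once distorted, the two partners meet with an electronic interaction energy of -23.1 kcal/mol between the two distorted partners at the transition state at B3LYP-D3(BJ)/def2-SVP in the gas phase.

Across the whole step we get a -17.9 kcal/mol reaction energy in electronic energy between the separate, relaxed molecules of the two sides at B3LYP-D3(BJ)/def2-TZVP//B3LYP-D3(BJ)/def2-SVP in the gas phase.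

That leaves the climb to the saddle point. The calculation first offers a barrier of 9.1 kcal/mol in electronic energy above the separated molecules at B3LYP-D3(BJ)/def2-SVP in the gas phase.

The second figure for the climb is a barrier of 14.7 kcal/mol in electronic energy above the separated molecules at B3LYP-D3(BJ)/def2-TZVP//B3LYP-D3(BJ)/def2-SVP in the gas phase. The blind forecast of 15.5 kcal/mol for the barrier in electronic energy above the separated molecules at B3LYP-D3(BJ)/def2-TZVP//B3LYP-D3(BJ)/def2-SVP in the gas phase was 0.8 kcal/mol too high, which counts as a hit. On the same geometries the more reliable ωB97M-V/def2-TZVP gives this step a barrier of 13.6 kcal/mol and a reaction energy of -30.7 kcal/mol.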